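`CS(=O)(=O)[N:6]=[N+:7]=[N-:8].C/[CH:9]=[CH:2]/[N+](=O)[O-]`

Two bonds have to be made in this step, N6-C9 and N8-C2, and nothing is lost from either molecule. C9-C2 drops to a single bond, and N6-N7 drops to a single bond. The reaction as drawn is `CS(=O)(=O)[N:6]=[N+:7]=[N-:8].C/[CH:9]=[CH:2]/[N+](=O)[O-]>>CS(=O)(=O)[N:6]1[N:7]=[N:8][C@@H:2]([N+](=O)[O-])[C@@H:9]1C`. The step drawn here, read from left to right, is a 1,3-dipolar cycloaddition of an azide to an alkene.

On the left stands a chain of three nitrogens, N6, N7 and N8. N6 carries the methylsulfonyl group, N7 in the middle bears the positive formal charge, and N8 at the open end bears the negative one. The other molecule is an alkene with two carbons, C9 and C2: C9 carries the methyl group and C2 carries the nitro group, and each of them keeps one hydrogen. The drawing therefore pairs N6, the nitrogen with the methylsulfonyl group, with C9, the carbon with the methyl group, and N8, the terminal nitrogen, with C2, the carbon with the nitro group. On the right stands a ring of five atoms, N6, N7, N8, C2 and C9 in turn, with a double bond between N7 and N8 and a single bond between C2 and C9. The methylsulfonyl group stays on N6, the nitro group on C2 and the methyl group on C9.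

Two things stay open: the height of the barrier and the place of the transition state on the path. For all that comes next, the level is B3LYP-D3(BJ)/def2-SVP in the gas phase, the energies are given in electronic energy and a barrier is counted from the complex of the two partners, unless something else is named. Throughout, bond orders are Wiberg bond orders in the IAO basis.

The atoms to watch along the path are N6 and C9 on one side and N8 and C2 on the other. In the calculation, at 3% of the stretch of the path in which the bonds change, the electronic energy at B3LYP-D3(BJ)/def2-SVP in the gas phase is 11.2 kcal/mol above the complex of the two partners, with N6-C9 at 2.43 Å (bond order 0.07), N8-C2 at 2.70 Å (0.04). The path has a single stage.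

How high is the barrier? The computed path has a 21.1 kcal/mol barrier above the complex of the two partners, in electronic energy at B3LYP-D3(BJ)/def2-SVP in the gas phase, beside which stands a 24.7 kcal/mol barrier above the complex of the two partners, in electronic energy at ωB97M-V/def2-TZVP//B3LYP-D3(BJ)/def2-SVP in the gas phase.

Where does the transition state lie? 45% of the stretch of the path in which the bonds change lies before the transition state. The two forming bonds have made 37% of their change in bond order at the transition state, on average: by that measure (under 40% early, over 60% late) it is early; where it lies on the way, in per cent of the stretch, is another measure. Back at N6, C9, N8 and C2, at 45% of the stretch of the path in which the bonds change, the electronic energy at B3LYP-D3(BJ)/def2-SVP in the gas phase is 21.1 kcal/mol above the complex of the two partners, with N6-C9 at 2.04 Å (bond order 0.38), N8-C2 at 2.22 Å (0.32). The path goes on beyond the point at 45% of that stretch: the energy there is still 34.4 kcal/mol above the minimum at the product end of the path. The calculation gives a reaction energy that comes to -13.3 kcal/mol between the minima at the two ends of the path, in electronic energy at B3LYP-D3(BJ)/def2-SVP in the gas phase.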